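Exam question: in the step `CC[N:8](/[CH:1]=[N:4]/c1cccc(C#N)c1)[C:3](C)=O>>CC/[N:8]=[CH:1]/[N:4](c1cccc(C#N)c1)[C:3](C)=O`, how high is the barrier at each of the available levels of theory, and how far do those barriers lie from the one at the level of the optimised structures?

Answer: C3-N4 forms and C3-N8 breaks. C3 is the carbonyl carbon, and it keeps its methyl group and its oxygen through the whole step; its nitrogen partner is what changes. In the reactant C3 stands on N8, which also bears an ethyl group and is joined to C1. C1 carries one hydrogen and is doubly bonded to N4, and N4 bears the benzene ring with a cyano group in the meta position. In the product C3 stands on N4, which keeps that ring. N8 and N4 are both bonded to C1 on each side of the arrow, so the carbonyl carbon moves between two atoms that share a neighbour. In the same step, N8-C1 rises to a double bond and C1-N4 drops to a single bond. As drawn, from left to right, this step is a 1,3-shift of an acyl group between the two nitrogens of an amidine.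

The saddle point and the minima on both sides were optimised at B3LYP-D3(BJ)/def2-SVP, and each other level named below is a single point on those structures. How high is the saddle point above the reactant at each level? What reaction energy goes with each? And how large is the shift from the level of the optimisation to each of the others?

What follows is electronic energy at B3LYP-D3(BJ)/def2-SVP in the gas phase, with each barrier counted from the reactant at its lowest located minimum, wherever nothing else is named. At the level of the optimisation itself, the calculation gives a 39.2 kcal/mol barrier at B3LYP-D3(BJ)/def2-SVP in the gas phase, in electronic energy, above the reactant at its lowest located minimum. The other levels are taken one functional after another, starting from the one on the same basis set. The first of them gives a 38.3 kcal/mol barrier at PBE0-D3(BJ)/def2-SVP//B3LYP-D3(BJ)/def2-SVP in the gas phase, in electronic energy, above the reactant at its lowest located minimum. The second, on a basis set of the same family, returns a 40.8 kcal/mol barrier at ωB97X-D/def2-TZVP//B3LYP-D3(BJ)/def2-SVP in the gas phase, in electronic energy, above the reactant at its lowest located minimum. The third, on a basis set of another family, arrives at a 43.2 kcal/mol barrier at M06-2X/6-31G(d)//B3LYP-D3(BJ)/def2-SVP in the gas phase, in electronic energy, above the reactant at its lowest located minimum.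

Now the product: what separates it from the reactant? The level of the optimisation places it at a reaction energy of 6.9 kcal/mol at B3LYP-D3(BJ)/def2-SVP in the gas phase, in electronic energy, between the reactant and the product, each at its lowest located minimum. In the same order of levels, the first entry is a reaction energy of 7.3 kcal/mol at PBE0-D3(BJ)/def2-SVP//B3LYP-D3(BJ)/def2-SVP in the gas phase, in electronic energy, between the reactant and the product, each at its lowest located minimum. The second entry is a reaction energy of 6.1 kcal/mol at ωB97X-D/def2-TZVP//B3LYP-D3(BJ)/def2-SVP in the gas phase, in electronic energy, between the reactant and the product, each at its lowest located minimum. The third entry is a reaction energy of 7.0 kcal/mol at M06-2X/6-31G(d)//B3LYP-D3(BJ)/def2-SVP in the gas phase, in electronic energy, between the reactant and the product, each at its lowest located minimum.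

That leaves the shifts of the barrier, level by level. For the first of the other levels, from B3LYP-D3(BJ)/def2-SVP to PBE0-D3(BJ)/def2-SVP//B3LYP-D3(BJ)/def2-SVP the barrier, counted from the reactant at its lowest located minimum, moves by 0.9 kcal/mol: the two values count as about the same; both barriers are in electronic energy in the gas phase. For the second, from B3LYP-D3(BJ)/def2-SVP to ωB97X-D/def2-TZVP//B3LYP-D3(BJ)/def2-SVP the barrier, counted from the reactant at its lowest located minimum, rises by 1.6 kcal/mol; both barriers are in electronic energy in the gas phase. For the third, from B3LYP-D3(BJ)/def2-SVP to M06-2X/6-31G(d)//B3LYP-D3(BJ)/def2-SVP the barrier, counted from the reactant at its lowest located minimum, rises by 4.0 kcal/mol; both barriers are in electronic energy in the gas phase.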